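`N[CH:8]([CH3:6])[CH:7](O)[CH:4]=[CH2:9]`

An amino group sits on C8 and a hydroxyl group on its neighbour C7; C8 also carries the methyl carbon C6, one of whose hydrogens is H6, and C7 also carries a vinyl group made of C4 and its terminal partner C9. The reaction as drawn: `N[CH:8]([CH3:6])[CH:7](O)[CH:4]=[CH2:9]>>O/[CH:7]=[CH:4]\[CH3:9].N[CH:8]=[CH2:6]`. The bonds that change in this step: a carbon-hydrogen bond forms, a carbon-carbon bond breaks, a carbon-hydrogen bond breaks, two carbon-carbon single bonds become double bonds and a carbon-carbon double bond becomes a single bond; the members of its class, steps that start from one molecule, drawn from two public data sets and recomputed here, share this pattern. Of a structure only the changing bonds, and which of them have an atom in common, decide on membership; 10 non-hydrogen atoms is the largest member's size. The reactant is one open-chain molecule, an amino alcohol with a terminal alkene. C7-C8, the bond between the two carbons that bear oxygen and nitrogen, breaks. That splits the skeleton into a three-carbon fragment and a two-carbon fragment. H6 passes from the one to the other: C6-H6 breaks and C9-H6 forms. C4-C9 drops to a single bond, while C7-C4 and C8-C6 each rise to a double bond. At the saddle point the reacting atoms H6, C6, C8, C7, C4 and C9 form a ring of six atoms. Two molecules come out. One is an enol whose new double bond carries the hydroxyl group on C7 and the new methyl carbon C9 on C4, drawn on the same side. The other is an enamine, with the amino group on C8 and a methylene end at C6. Measured from the minimum at the reactant end of the path, the two barriers share one level, B3LYP-D3(BJ)/def2-SVP in the gas phase, which also gave geometries and harmonic frequencies; in this class one molecule passes through the saddle point. At absolute zero the vibrations still hold energy, the zero-point energy; its change up to the saddle point corrects the electronic barrier. This step has an electronic barrier of 47.2 kcal/mol; with zero-point energy it stands at 42.6 kcal/mol: a correction of -4.6 kcal/mol. The class is counted over 41 steps: their median correction is -4.3 kcal/mol, and four in five of them fall between -5.2 kcal/mol and -3.6 kcal/mol; the step told here lies inside that range. The rule to carry over: electronic barrier less 4.3 kcal/mol gives the barrier with zero-point energy, within 0.9 kcal/mol for at least four in five counted steps. What the median correction gives here, 42.9 kcal/mol, misses the computed 42.6 kcal/mol by 0.3 kcal/mol: inside the margin. B3LYP-D3(BJ)/def2-SVP puts this step's electronic barrier too low: on the same geometries ωB97M-V/def2-TZVP gives 57.3 kcal/mol.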